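`CC(=O)/[CH:2]=[N+:9](/C)[O-:6].C1CC([CH:7]=[CH2:5])C1`

Five atoms make up the ring in which the bonds change: C2, N9, O6, C7 and C5, in that order around it. Three of them come from the first molecule and two from the second, as the reaction is drawn: `CC(=O)/[CH:2]=[N+:9](/C)[O-:6].C1CC([CH:7]=[CH2:5])C1>>CC(=O)[C@H:2]1[N:9](C)[O:6][C@H:7](C2CCC2)[CH2:5]1`

The step drawn here, read from left to right, is a 1,3-dipolar cycloaddition of a nitrone to an alkene.

In the first molecule, C2 carries a hydrogen and the carbonyl group and stands double-bonded to N9; N9 carries the methyl group and O6, with a formal positive charge on N9 and a formal negative charge on O6. In the second, C7 carries a hydrogen and the cyclobutyl group, and C5 is a methylene end double-bonded to C7. The drawing joins C2 to C5 and O6 to C7, and these two new bonds close the ring. C2-N9 drops to a single bond, and C5-C7 drops to a single bond. In the drawn product, N9 and O6 carry no formal charge, C2 holds the carbonyl group outside the ring and C7 holds the cyclobutyl group outside it.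

The transition state discussed in this case is endo, the reference group on the alkene being the cyclobutyl group. It is also s-trans: the carbonyl group on C2 has its oxygen on the side of its bond to C2 away from the double bond C2-N9.

For the energies, the level is B3LYP-D3(BJ)/def2-SVP in the gas phase, the energies are given in electronic energy and a barrier is counted from the complex of the two partners, unless something else is named. For the bonds, the bond orders are of Wiberg's kind, in the IAO basis and the charges are IAO charges.

The distances to watch on the climb are C2-C5 and O6-C7. The point at 27% of the stretch of the path in which the bonds change has an electronic energy at B3LYP-D3(BJ)/def2-SVP in the gas phase of 10.6 kcal/mol above the complex of the two partners, with 2.44 Å for C2-C5 (bond order 0.15), 2.32 Å for O6-C7 (0.15).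

Where does the transition state lie? The transition state comes at 49% of the stretch of the path in which the bonds change. For its height, the calculation gives a barrier of 14.7 kcal/mol at B3LYP-D3(BJ)/def2-SVP in the gas phase, in electronic energy, above the complex of the two partners, alongside a barrier of 17.2 kcal/mol at ωB97M-V/def2-TZVP//B3LYP-D3(BJ)/def2-SVP in the gas phase, in electronic energy, above the complex of the two partners.

How far have the two forming bonds come at that summit? The two forming bonds have made 39% of their change in bond order at the transition state, on average: by that measure (under 40% early, over 60% late) it is early; where it lies on the way, in per cent of the stretch, is another measure. The path runs in one stage.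

On the far side of the summit, the bonds to look at are again C2-C5 and O6-C7. The point at 99% of the stretch of the path in which the bonds change has an electronic energy at B3LYP-D3(BJ)/def2-SVP in the gas phase of 14.0 kcal/mol below the complex of the two partners, with 1.60 Å for C2-C5 (bond order 0.93), 1.57 Å for O6-C7 (0.86). The path goes on beyond the point at 99% of that stretch: the energy there is still 8.4 kcal/mol above the minimum at the product end of the path. The step has a reaction energy of -22.4 kcal/mol at B3LYP-D3(BJ)/def2-SVP in the gas phase, in electronic energy, between the minima at the two ends of the path.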